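`CCO[C@@:4]1(C)[CH2:6][CH:3]=[N:7]1>>CCO/[C:4](C)=[N:7]/[CH:3]=[CH2:6]`

`CC(=O)O[C@:4]1(C)[CH2:6][CH:3]=[N:7]1>>CC(=O)O/[C:4](C)=[N:7]/[CH:3]=[CH2:6]`

The pair shown is made of two reactions of a single class: each time, from left to right as drawn, a four-electron ring opening of a 1-azetine.

One group separates the two reactions: the ethoxy member carries an ethoxy group where the acetoxy member carries an acetoxy group. The left-hand side of each reaction is a ring of four atoms. That ring runs through C4, C6, C3 and N7: C4 bears the varied group and a methyl group, C6 is a methylene carbon, and C3 is double-bonded to N7. The right-hand side of each reaction is an open chain, with C6 at its methylene end and C4 at its far end. For both members, the C6-C4 bond breaks and the ring opens. C6-C3 rises to a double bond, N7-C4 rises to a double bond, and C3-N7 drops to a single bond. On both sides of both reactions, the varied group is joined through its oxygen directly to C4, an atom whose bonds change.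

Right-hand side less left-hand side, taken between the reactant and the product, each at its lowest located minimum: that is either member's reaction energy; lower means more negative or less positive, and a lower member is named only where the two differ by more than 1.0 kcal/mol; what is compared throughout is the electronic reaction energy at B3LYP-D3(BJ)/def2-SVP; the four numbers rest on the structures optimised in the gas phase. In the gas phase, -20.9 kcal/mol is computed as the reaction energy of the ethoxy member, -10.4 kcal/mol as that of the acetoxy member; the two differ by 10.5 kcal/mol, with the ethoxy member the lower. In a conductor-like polarizable continuum model of acetonitrile the reaction energy of the ethoxy member is -20.3 kcal/mol and that of the acetoxy member -10.0 kcal/mol: a difference of 10.3 kcal/mol, and the ethoxy member lies lower. The acetoxy member's reaction energy less the ethoxy member's equals the energy of an exchange on paper, in which the acetoxy member's reaction runs forwards and the ethoxy member's backwards. Between the gas phase and the conductor-like model of acetonitrile the shifts in reaction energy are +0.6 kcal/mol for the ethoxy member, +0.4 kcal/mol for the acetoxy member; the difference was +10.5 kcal/mol and becomes +10.3 kcal/mol: a change of 0.2 kcal/mol. Within the class (313 counted pairs from 264 reactions), by size, reaction energies shift by 0.9 kcal/mol in the median and differences change by 0.4 kcal/mol; eight in ten differences change by no more than 0.8 kcal/mol; of 232 pairs with a lower member in the gas phase, that member is still the lower in the conductor-like model of acetonitrile in 218, the other one in none, and the call is too close in 14; this pair was itself counted for the class. Looking ahead to the next pair of this class, carry the difference in the gas phase over unchanged; eight times out of ten the difference in the conductor-like model of acetonitrile lies within 0.8 kcal/mol of that; the ranking is kept in 218 of 232 ranked pairs; for a single reaction energy the median shift is 0.9 kcal/mol: at least twice a difference's 0.4 kcal/mol; the counts compare one setting with the other and give no verdict on the continuum model. For this pair the rule is off by 0.2 kcal/mol, a miss within the 0.8 kcal/mol that covers eight pairs in ten; the ethoxy member stays the lower member, in the gas phase and in the conductor-like model of acetonitrile.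

How often such an estimate holds was counted on some computed cases of the class; for further cases it may hold less often.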